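`N#Cc1cccc(-c2ccc[c:4]([N+:8]#[C-:5])c2)c1`

How does the group on C4 change the atom by which it is bound, and what does the path look like on the way?

Let us take it slowly, and start with what you can read off the drawings. Begin at the reactant end of the path, with `N#Cc1cccc(-c2ccc[c:4]([N+:8]#[C-:5])c2)c1`. Two benzene rings are joined by a single bond. One ring carries a cyano group, and the other carries the group that reacts, on the ring carbon C4. On each ring the substituent stands meta to the link between the rings. In the reacting group, C4 is bound to N8, N8 is triple-bonded to C5, and C5 is the terminal atom. The drawing gives N8 a formal plus charge and C5 a formal minus charge.

Now take the other side of the arrow, `N#Cc1cccc(-c2ccc[c:4]([C:5]#[N:8])c2)c1`. Here C4 is bound to C5, C5 is triple-bonded to N8, and N8 is the terminal atom. The formal charges are gone. The two rings and the cyano group on the other ring are drawn the same as on the left.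

As drawn, from left to right, this step is a rearrangement of an isocyanide to a nitrile.

Compare the two drawings atom by atom. One bond forms and one breaks: C4-C5 is the new bond, and C4-N8 is lost.

That leaves you with three things to ask. Where on the path does the transition state lie, and how high is it? Do C4-C5 and C4-N8 change together or one after the other? And does the path stop at an intermediate on the way?

Let us walk along the path from the reactant end, with two conventions in hand. The level is B3LYP-D3(BJ)/def2-SVP in the gas phase and the energies are given in electronic energy, unless something else is named; a barrier is counted from the minimum at the reactant end of the path. By bond order is meant the Wiberg bond order in the IAO basis.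

The thing to watch all the way along is the pair of distances from C4, one to C5 and one to N8. Take a point on the climb. 26% into the stretch of the path in which the bonds change, the electronic energy at B3LYP-D3(BJ)/def2-SVP in the gas phase stands at 31.5 kcal/mol above the minimum at the reactant end of the path; C4-C5 is 2.02 Å long (bond order 0.20), C4-N8 is 1.49 Å long (0.86).

Now for the top of the climb, and your opening question. The transition state lies at 62% of the stretch of the path in which the bonds change. Judged by how far the bond changes have come, the transition state is central. The climb to that transition state comes out as a 42.2 kcal/mol barrier in electronic energy above the minimum at the reactant end of the path at B3LYP-D3(BJ)/def2-SVP in the gas phase. Beside it stands a 37.1 kcal/mol barrier in electronic energy above the minimum at the reactant end of the path at ωB97M-V/def2-TZVP//B3LYP-D3(BJ)/def2-SVP in the gas phase.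

For your second question, take each of the two bonds in turn. C4-C5 reaches half of its change at 54% of the stretch of the path in which the bonds change. C4-N8 reaches half of its change at 57% of that stretch.

Your third question concerns the shape of the whole path. The path runs in one stage.

Now go on to the far side of the transition state and look at the same two distances from C4. 76% into the stretch of the path in which the bonds change, the electronic energy at B3LYP-D3(BJ)/def2-SVP in the gas phase stands at 39.3 kcal/mol above the minimum at the reactant end of the path; C4-C5 is 1.57 Å long (bond order 0.83), C4-N8 is 1.95 Å long (0.26). The point at 76% of that stretch is not the path's end: its energy stands 58.4 kcal/mol above the minimum at the product end of the path. The calculation gives a reaction energy of -19.1 kcal/mol in electronic energy between the minima at the two ends of the path at B3LYP-D3(BJ)/def2-SVP in the gas phase.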